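A: How high is the barrier when a ring swings past its neighbour in these compounds?

B: Let us begin with the drawings and leave the energies for later. What they share comes first. Each shows a turn about the single bond between two aromatic rings, through the point where they lie in one plane.

A: Then show me the opening structure.

B: `C[c:6]1cc(C(=O)O)[c:7]([CH3:5])[n:8]1-[c:4]1[cH:1]ccc(C2CC2)[c:3]1F`. N8 of a five-membered pyrrole ring is bonded to C4 of a benzene ring. The pyrrole carries a carboxylic acid on the carbon beside C7, and the benzene ring carries a cyclopropyl group on the carbon beside C3. Next to the axis of compound P, C3 bears a fluorine, C1 bears a hydrogen, C7 bears a methyl group and C6 bears a methyl group.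

A: What happens as the rings pass each other?

B: Going through the plane brings C7 of compound P past C1 and C6 past C3. In the form it leaves the twist about N8-C4 of compound P is about 75°, at the transition state 4°, in the form it reaches about 75°.

A: Where do the named hydrogens sit, and how do they meet?

B: H5 belongs to the methyl group on C7, and H1 sits on C1. H5···H1 of compound P at 1.86 Å is the closest contact on its side at the transition state.

A: What comes next?

B: `Cn1n[c:15](C)[c:13](-[c:16]2[c:10]([CH3:9])cc(CNC(=O)c3cc(Cl)nc(Cl)c3)n[cH:11]2)[cH:14]1`. Here C16 of a pyridine ring is bonded to C13 of a five-membered pyrazole ring. The pyrazole has a methyl group on the ring nitrogen beside C14. The pyridine holds a side chain on the carbon beside its ring nitrogen, and that chain runs through a methylene group to an amide, whose carbonyl carbon sits on a dichloropyridine ring. Of the four atoms beside the axis of compound Q, C10 bears a methyl group, C11 bears a hydrogen, C15 bears a methyl group and C14 bears a hydrogen.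

A: Which atoms pass, and through what angles?

B: Going through the plane brings C10 of compound Q past C14 and C11 past C15. In the form it leaves the angle between the two ring planes of compound Q is about 50°, at the transition state 0°, in the form it reaches about 50°.

A: And the named hydrogens here?

B: H9 belongs to the methyl group on C10, and H14 sits on C14. H9···H14 of compound Q closes to 2.11 Å at the transition state.

A: Now the last drawing.

B: `C[c:18]1ccc[cH:23][c:21]1-[c:24]1[cH:20]c(-c2nc3ccccc3[nH]2)nc(N)[c:22]1[C:17]#N`. C24 of a pyridine ring is bonded to C21 of a benzene ring. The pyridine carries an amino group on the carbon beside C22 and a benzimidazole on the carbon beside C20. The benzimidazole joins through the carbon between its ring nitrogens, and one of those nitrogens bears a hydrogen. Around C24-C21 of compound R, C22 bears a cyano group, C20 bears a hydrogen, C18 bears a methyl group and C23 bears a hydrogen.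

A: How does this pair of rings go through?

B: In the flat form of compound R C22 lines up with C23, and C20 with C18. The twist about C24-C21 of compound R is about 60° in the form it leaves, 0° at the transition state and about 60° in the form it reaches. C17 is the carbon of the cyano group, and H23 sits on C23. At the transition state C17···H23 of compound R is down to 2.04 Å.

A: How do the barriers rank?

B: Take the terms of the calculation before the values. The medium is the gas phase, the energy electronic, the zero the starting minimum. OrbMol v2, a neural network potential taught on ωB97M-V/def2-TZVPD results, gave the structures and energies; each barrier comes from one starting conformer only. The search gives a 3.6 kcal/mol barrier for compound Q. Start and end of compound Q differ by 0.0 kcal/mol and count as level. The next path has a saddle point 11.8 kcal/mol above the start for compound R. 0.0 kcal/mol parts the two ends of compound R, which count as level. The remaining path climbs to a barrier of 24.8 kcal/mol for compound P. 0.1 kcal/mol parts the two ends of compound P, which count as level.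

A: Were other routes computed?

B: One saddle point was located for each; other ways were not computed.

A: Do the groups on the outer rings count in these values?

B: They differ far from the moving part too, and the numbers hold all of it.

A: What is the order, then?

B: Ranked by rising barrier: compound Q, compound R, compound P.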